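`N#CCC[C:6]1(CCC#N)[N:9]=[N:7][CH2:5][S:4]1`

Look first at the ring, and at what hangs on it. You have five ring members here: C6, N9, N7, C5 and S4. What sits on C6? Two identical chains, each made of two methylene groups and ending in a cyano group, and within the ring C6 is bonded to both S4 and N9. What sits on C5? Two hydrogens: it is a methylene group between N7 and S4. And N7 and N9 are joined by a double bond. Here is the step as drawn: `N#CCC[C:6]1(CCC#N)[N:9]=[N:7][CH2:5][S:4]1>>N#CCC[C-:6](CCC#N)[S+:4]=[CH2:5].[N:9]#[N:7]`. Which bonds must break? Two of them, C5-N7 and N9-C6, and N7 with N9 leaves as a separate molecule. On the right, N7-N9 rises to a triple bond and C5-S4 rises to a double bond, with a formal positive charge on S4 and a formal negative charge on C6. The step drawn here, read from left to right, is a loss of dinitrogen from a 2,5-dihydro-1,3,4-thiadiazole to a reactive thiocarbonyl ylide, which goes on to a thiirane in the Barton-Kellogg olefination.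

The saddle point and the minima on both sides of it were optimised at B3LYP-D3(BJ)/def2-SVP, and every other level you meet here is a single point on those structures. So what is open? How high is the barrier at each level, what is the reaction energy at each, and how far does each barrier lie from the one at the optimisation level? For what comes next, the setting, unless another is named: electronic energy, B3LYP-D3(BJ)/def2-SVP, the gas phase, with a barrier measured from the reactant at its lowest located minimum.

Start with the level of the optimisation. The saddle point there stands at a barrier of 30.3 kcal/mol at B3LYP-D3(BJ)/def2-SVP in the gas phase, in electronic energy, above the reactant at its lowest located minimum. Now keep the functional and change the basis set: how high is the saddle point? This single point brings a barrier of 25.2 kcal/mol at B3LYP-D3(BJ)/def2-TZVP//B3LYP-D3(BJ)/def2-SVP in the gas phase, in electronic energy, above the reactant at its lowest located minimum. And with another functional and another basis set? That single point brings a barrier of 35.9 kcal/mol at M06-2X/6-31G(d)//B3LYP-D3(BJ)/def2-SVP in the gas phase, in electronic energy, above the reactant at its lowest located minimum.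

Now turn to the far end of the step, the two products on the right against the reactant on the left. The optimisation level assigns this step a 12.1 kcal/mol reaction energy at B3LYP-D3(BJ)/def2-SVP in the gas phase, in electronic energy, between the separate, relaxed molecules of the two sides. Changing the basis set gives a 0.7 kcal/mol reaction energy at B3LYP-D3(BJ)/def2-TZVP//B3LYP-D3(BJ)/def2-SVP in the gas phase, in electronic energy, between the separate, relaxed molecules of the two sides. Changing functional and basis set gives a 17.8 kcal/mol reaction energy at M06-2X/6-31G(d)//B3LYP-D3(BJ)/def2-SVP in the gas phase, in electronic energy, between the separate, relaxed molecules of the two sides.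

How far does each barrier lie from the one you started with? Take the levels in the same order. From B3LYP-D3(BJ)/def2-SVP to B3LYP-D3(BJ)/def2-TZVP//B3LYP-D3(BJ)/def2-SVP the barrier, counted from the reactant at its lowest located minimum, falls by 5.1 kcal/mol; both barriers are in electronic energy in the gas phase. From B3LYP-D3(BJ)/def2-SVP to M06-2X/6-31G(d)//B3LYP-D3(BJ)/def2-SVP the barrier, counted from the reactant at its lowest located minimum, rises by 5.6 kcal/mol; both barriers are in electronic energy in the gas phase.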